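What has to be known about `c1cc(-[c:6]2[n:9][n:5][c:1](C)[n:3][n:8]2)ccc1C(=O)N[C@H](C(=O)NCC(OCCC)=O)CC(=O)O.C1[CH:2]=[CH:7]C1>>[N:8]1[C@:6]2([C@H:2]3CC[C@H:7]3[C@:1](C)([N:5]=[N:9]2)[N:3]=1)c1ccc(C(N[C@H](C(NCC(=O)OCCC)=O)CC(O)=O)=O)cc1`? The forecaster thought that the four ring nitrogens would lower the acceptor orbital of the substrate. It expected the cyclobutene to be reactive and to bend at a lower cost than an open alkene.

Read left to right, the step is a cycloaddition of an alkene to a tetrazine, as far as the bicycle that still holds nitrogen.

What can the drawings settle by themselves? The substrate holds a six-membered ring with four nitrogens, and the cyclobutene is a four-membered ring. The six-membered ring is joined to an aryl ring that bears an amide in the para position, and that amide carries a peptide chain ending in a propyl ester. C1 bears a methyl group and C6 bears the aryl ring, while the double bond of the cyclobutene joins C2 and C7. In the product C6 is bonded to C2 and C1 to C7, and C2-C7 has dropped to a single bond. N9-N5 and N3-N8 have risen to double bonds, and C6-N9, C6-N8, N5-C1 and C1-N3 have dropped to single bonds.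

The drawings give no height and no distance, so those questions went to the forecaster. It reasoned that contact between the bound partners would have to be partly given up. That loss should add to the barrier. The forecaster inferred a single figure for the barrier from these points.

Should the two ends of the ring behave alike? The forecaster reasoned that the methyl group would donate weakly and make C1 less electrophilic. It expected the aryl ring, with its amide, to leave C6 somewhat poorer in electrons. The forecaster argued that the alkene is symmetric, so any difference would have to come from the tetrazine ring alone. It expected that difference to be slight. The forecaster expected C6-C2 to be marginally the shorter forming bond at the saddle point, and it expected C1-C7 to be slightly longer.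

Now the calculation. Both geometries and energies are those of the neural network potential OrbMol v2. The potential stands in for ωB97M-V with def2-TZVPD. A small network trained on similar steps at the potential's target DFT level corrected both geometries and energies. Barriers count from the complex of the two partners, as gas-phase electronic energy.

How high is the climb? The step has a barrier that comes to 14.9 kcal/mol, and the blind guess of 15.0 kcal/mol for the barrier lay 0.1 kcal/mol too high. What does the step release overall? The calculation reports a -23.7 kcal/mol reaction energy, from one end of the path to the other. Only one starting arrangement and conformer of the partners was followed.

Next, what happens to the bonds at the transition state? Bond orders (Wiberg) and charges were computed with GFN2-xTB. The two forming bonds show a C6-C2 bond order of 0.27 in the transition state and a C1-C7 bond order of 0.31. The double bond of the cyclobutene has a C2-C7 bond order of 1.52. Around C6 the ring shows a C6-N9 bond order of 1.23 and a C6-N8 bond order of 1.24. Around C1 it shows an N5-C1 bond order of 1.23 and a C1-N3 bond order of 1.23. The two nitrogen pairs carry an N9-N5 bond order of 1.54 and an N3-N8 bond order of 1.54.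

What distances do the new bonds reach? The product has C6-C2 measuring 1.55 Å at the end of the path and C1-C7 at 1.54 Å in the path's last minimum. And at the saddle point itself? The optimised structure has C6-C2 measuring 2.18 Å at the saddle point; the guess of 2.20 Å for C6-C2 ended up 0.02 Å too long. C1-C7 in the transition state, 2.12 Å, is shorter than C6-C2, 2.18 Å, and the blind guess of 2.27 Å for C1-C7 in the transition state came out 0.15 Å too long. The guess that C6-C2 would be the shorter forming bond did not hold.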